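Start with the drawing, and with nothing beyond it: `CC(=O)OCS[C:2]([O:6][CH2:1][CH:7]=[CH2:5])=[S:8]>>CC(=O)OCS[C:2](=[O:6])[S:8][CH2:5][CH:7]=[CH2:1]`. On the left, C2 carries S8 as a double bond, O6 as a single bond, and a second sulfur that bears an acetoxymethyl group. O6 holds the allyl chain at C1, and that chain runs through C7 to C5, with C7-C5 drawn double.

The step drawn here, read from left to right, is a [3,3] rearrangement of an O-allylic thiono compound to the S-allylic thiolo compound, drawn as one step.

S8-C5 forms and O6-C1 breaks. In the drawn structures, C2-O6 rises to a double bond and S8-C2 drops to a single bond, while C1-C7 rises to a double bond and C7-C5 drops to a single bond. What has to be known? Does sulfur reach C5 while O6 still holds C1, or does the old bond give way sooner? Does the path stop at an intermediate?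

At the transition state the reacting atoms form a ring of six atoms, in a boat shape. The two ends of the path have O6-C1 measuring 1.45 Å at the reactant end of the path and S8-C5 measuring 1.85 Å at the product end of the path. The saddle point, with a single imaginary frequency of 362i cm-1, has S8-C5 at 2.67 Å and O6-C1 at 1.92 Å at the transition state.

Can two different bonds be compared by length alone? Bond order is the gauge to try next, and here the charges are IAO charges and the bond orders are of Wiberg's kind, in the IAO basis, at B3LYP-D3(BJ)/def2-SVP. S8-C5 stands at 26% of its change in bond order at the transition state, while O6-C1 stands at 54% of its change in bond order. Along the path S8-C5 lags behind O6-C1. Inside the ring, the optimised structure has C2-O6 with a bond order of 1.44 at the transition state and S8-C2 with a bond order of 1.43.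

Does charge gather on O6 as it lets go of C1? The calculation puts O6 with a charge of -0.29 e at the reactant end of the path beside O6 with a charge of -0.39 e at the transition state.

Is there any intermediate, then? The path has a single stage. And where between reactant and product does the saddle point stand? This is a central transition state, and the two forming and breaking bonds have made 40% of their change in bond order on average at the transition state.

Now the energies: what follows is electronic energy at ωB97M-V/def2-TZVP on geometries from B3LYP-D3(BJ)/def2-SVP in the gas phase, with each barrier counted from the reactant at its lowest located minimum, wherever nothing else is named. How high is the climb? It comes out as a barrier of 30.8 kcal/mol in electronic energy above the reactant at its lowest located minimum at ωB97M-V/def2-TZVP//B3LYP-D3(BJ)/def2-SVP in the gas phase. Where does the step end? Next comes a reaction energy that comes to -15.0 kcal/mol in electronic energy between the reactant and the product, each at its lowest located minimum at ωB97M-V/def2-TZVP//B3LYP-D3(BJ)/def2-SVP in the gas phase.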